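`C1CC1[N+:8](=[CH2:1])[O-:7].C/[CH:9]=[CH:3]/C=O>>C[C@H:9]1[CH2:1][N:8](C2CC2)[O:7][C@@H:3]1C=O`

`C=CC[N+:8](=[CH2:1])[O-:7].C/[CH:9]=[CH:3]/C=O>>C=CC[N:8]1[CH2:1][C@@H:9](C)[C@H:3](C=O)[O:7]1`

The two reactions drawn here belong to one class: read from left to right, each is a 1,3-dipolar cycloaddition of a nitrone to an alkene.

A single group separates the two structures: the substituent on N8 is a cyclopropyl ring in the cyclopropyl member and an allyl group in the allyl member. Each member's nitrone has N8 with a formal positive charge, joined by a double bond to the methylene carbon C1 and by a single bond to O7, which has a formal negative charge. The alkene partner is the same in both members: its double bond links C9, which has a methyl group, to C3, which has a formyl group.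

In both members two bonds form, C1-C9 and O7-C3, and no bond breaks in the drawing. C1-N8 drops to a single bond, C9-C3 drops to a single bond, and the formal charges on N8 and O7 are absent from the products. The varied group stands on N8, the middle atom of the three dipole atoms C1, N8 and O7; N8 forms no new bond itself, and both of its neighbours in that unit do. Each product is an isoxazolidine, a saturated ring of five atoms running N8, C1, C9, C3, O7, with the methyl group on C9, the formyl group on C3 and the varied group on N8.

A barrier means, for both members, the height above the separated molecules; no lower barrier is named where the two lie within 1.0 kcal/mol; every barrier below is an electronic energy in the gas phase; no structure is optimised anew for either level: the geometries are those of B3LYP-D3(BJ)/def2-SVP. Each member's transition state is the endo one; the exo paths are not compared here.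

At B3LYP/def2-SVP the calculation gives 14.9 kcal/mol for the cyclopropyl member and 10.1 kcal/mol for the allyl member; the gap is 4.8 kcal/mol, and the lower barrier is the allyl member's.

The cyclopropyl member's barrier stands at 6.5 kcal/mol and the allyl member's at 2.1 kcal/mol at B3LYP-D3(BJ)/def2-SVP: the two lie 4.4 kcal/mol apart, and the allyl member has the lower barrier.

The cyclopropyl member's barrier moves by -8.4 kcal/mol from B3LYP/def2-SVP to B3LYP-D3(BJ)/def2-SVP, the allyl member's by -8.0 kcal/mol: the gap (the allyl member's barrier less the cyclopropyl member's) goes from -4.8 kcal/mol to -4.4 kcal/mol and so moves by 0.4 kcal/mol.

Over 161 counted pairs, made of 208 reactions of this class, the sizes of the moves have these medians: 8.5 kcal/mol for a barrier, 0.6 kcal/mol for a gap; for eight of ten gaps the move is 1.1 kcal/mol or less; among the 95 pairs with a called gap at B3LYP/def2-SVP the order is the same at B3LYP-D3(BJ)/def2-SVP for 84, the other way round for none and too close to call for 11; this pair is one of those counted.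

Should a further pair of this class come up, carry the gap over from B3LYP/def2-SVP to B3LYP-D3(BJ)/def2-SVP unchanged and allow 1.1 kcal/mol, which covers eight cases of ten; a single barrier is another matter: its median move, 8.5 kcal/mol, is at least twice the gap's, 0.6 kcal/mol; these numbers leave aside how near either level comes to the truth.

This pair's gap moves by 0.4 kcal/mol, within the 1.1 kcal/mol that eight of ten keep; and the order stands: the lower barrier is the allyl member's at B3LYP/def2-SVP and at B3LYP-D3(BJ)/def2-SVP.

How often such an estimate holds was counted on some computed cases of the class; for further cases it may hold less often.

Outside that comparison, on the same geometries, the more reliable ωB97M-V/def2-TZVP gives barriers of 13.1 kcal/mol for the cyclopropyl member and 9.5 kcal/mol for the allyl member.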